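`C[C:7](C/[C:9](N)=[CH:8]\N)=[O:2]`

Student: Which bonds change in this step, and what does its barrier come to?

Tutor: At the saddle point the bonds change in a ring of four reacting atoms, C7, O2, C8 and C9, and the step as drawn is `C[C:7](C/[C:9](N)=[CH:8]\N)=[O:2]>>C[C@@:7]12C[C@:9]1(N)[C@H:8](N)[O:2]2`. The steps classed with this one are steps that start from one molecule, taken from a public data set and computed anew; they share one pattern of bonds with it: a carbon-carbon bond forms, a carbon-oxygen bond forms, a carbon-carbon double bond becomes a single bond and a carbon-oxygen double bond becomes a single bond. For the class it counts which bonds change and which of them share an atom, nothing else in the molecule; no member has more than 9 non-hydrogen atoms.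

The reactant is one open chain. The carbonyl carbon C7 carries a methyl group and a methylene group, and its double bond runs to O2. That methylene group is bonded to C9, which bears an amino group and a double bond to C8. C8 carries a second amino group and one hydrogen.

In the step, C7-C9 forms, joining the carbonyl carbon to the carbon that bears the first amino group. C8-O2 forms as well, joining the oxygen to the carbon that carries the second amino group. C9-C8 drops to a single bond, and C7-O2 drops to a single bond.

The product is bicyclic. The new C7-C9 bond closes a three-membered carbon ring with the methylene carbon, and it is shared with a second ring that runs through O2 and C8. C7 and C9 are now the fusion carbons, C7 with its methyl group and C9 with its amino group, and O2 is an ether oxygen between C7 and C8.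

Measured from the minimum at the reactant end of the path, the two barriers share one level, B3LYP-D3(BJ)/def2-SVP in the gas phase, which also gave geometries and harmonic frequencies; in this class one molecule passes through the saddle point. A barrier with zero-point energy is the electronic barrier plus the change in the energy that vibrations retain at absolute zero. This step's barrier: 64.4 kcal/mol in electronic energy, 62.9 kcal/mol with zero-point energy; the correction is -1.5 kcal/mol. 107 steps of the class are counted: their median correction is -1.6 kcal/mol, and four of five run from -2.5 kcal/mol to -1.0 kcal/mol; this step's correction lies inside that range. To estimate a further step of this class, take 1.6 kcal/mol off its electronic barrier and expect to be within 0.9 kcal/mol, as for at least four in five counted steps. The rule's answer for this step is 62.8 kcal/mol, the calculated barrier 62.9 kcal/mol; they part by 0.1 kcal/mol: inside the margin.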